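Start with what sits on the reacting atoms in `[CH:6]#[N+:5][NH-:8].Fc1cccc(C[C:3]#[CH:2])c1>>Fc1cccc(C[c:3]2[cH:6][n:5][nH:8][cH:2]2)c1`. The smaller molecule is a bare three-atom chain with no substituent anywhere: C6 bears one hydrogen and is triple-bonded to N5, N5 carries the positive charge and no hydrogen, and N8, singly bonded to N5, carries the negative charge and one hydrogen. The other molecule is a benzene ring with a fluorine and a side chain that ends in a carbon-carbon triple bond. C2 is the end of that chain and bears one hydrogen. C3, its neighbour, bears a methylene group, and that methylene links it to the benzene ring, with the fluorine meta to the link. Now the changes. The new bond C6-C3 forms at one end of the three-atom chain and the new bond N8-C2 forms at the other, in the same step. C6-N5 and C3-C2, both triple in the reactants, are ring bonds in the product. The product holds a new ring of five atoms. In it C3 bears the methylene group, C6 and C2 bear one hydrogen each, N8 keeps its hydrogen, and the formal charges are gone.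

For this reaction's class there is a card (the numbers of one class's reactions, counted together), made from 31 reactions that we computed ourselves; as drawn, each is a 1,3-dipolar cycloaddition of a nitrile imine to an alkyne; these reactions all pair a nitrile imine with a terminal alkyne; for each the path counted is the one that bonds the substituted carbon of the alkyne to the carbon end of the dipole. All energies here are electronic, at ωB97M-V/def2-TZVP//B3LYP-D3(BJ)/def2-SVP in the gas phase, and a barrier is measured from the complex of the two partners. Half of the card's barriers lie under 12.0 kcal/mol, half over it; the middle eight tenths reach from 9.3 kcal/mol to 14.0 kcal/mol. With each member left out in turn, the median of the others misses its barrier by 1.7 kcal/mol on the mean and comes within two kcal/mol for 65% of them. The estimate for this reaction is 11.9 kcal/mol: the median of the members beside it. This reaction's own calculation finds a barrier of 13.5 kcal/mol. That lies inside the span of the card's middle eight tenths. The estimate stands 1.6 kcal/mol too low, which is about as large as the 1.7 kcal/mol that the card errs by on the mean. At the saddle point, for C6-C3 the card's middle eight tenths run from 2.32 Å to 2.47 Å, the card's estimate is 2.38 Å, the calculated length 2.32 Å; for N8-C2 the card's middle eight tenths run from 2.27 Å to 2.48 Å, the card's estimate is 2.39 Å, the calculated length 2.38 Å.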